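Take the step as drawn, `O=C1CC[N+:8](=[CH2:7])[N-:4]1.N#Cc1cccc([C:1]#[CH:5])c1>>N#Cc1cccc([C:1]2=[CH:5][CH2:7][N:8]3CCC(=O)[N:4]32)c1`, and start with what sits on the reacting atoms. On the left you have two molecules. In the first, N8 carries a formal positive charge and a methylene end, C7, joined to it by a double bond. N4 carries the formal negative charge, and it stands right next to N8 and right next to the ring carbonyl group. Both nitrogens belong to one five-membered ring. In the second molecule, C5 is the terminal alkyne carbon and bears a hydrogen, while C1 bears the benzene ring, and that ring has a cyano group in the meta position.

What has to change? Two bonds form: C7-C5 and N4-C1. C7-N8 drops to a single bond. C5-C1 is drawn triple on the left and double on the right. The product as drawn has two five-membered rings, and these share the two nitrogens. The step drawn here, read from left to right, is a 1,3-dipolar cycloaddition of an azomethine imine to an alkyne.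

The saddle point and the minima on both sides were optimised at B3LYP-D3(BJ)/def2-SVP, and every other level here is a single point on those structures. That leaves you two questions. How high is the barrier at each level? And how far does the number differ from one level to the next?

The setting, unless another is named: electronic energy, B3LYP-D3(BJ)/def2-SVP, the gas phase, with a barrier measured from the separated molecules. How high is the pass, then? The calculation arrives at a 2.0 kcal/mol barrier at B3LYP-D3(BJ)/def2-SVP in the gas phase, in electronic energy, above the separated molecules. Now keep the structures and change the level. The first single point gives a 4.6 kcal/mol barrier at PBE0-D3(BJ)/def2-TZVP//B3LYP-D3(BJ)/def2-SVP in the gas phase, in electronic energy, above the separated molecules. The next two levels differ in basis set alone. One of them gives a 5.1 kcal/mol barrier at ωB97X-D/def2-SVP//B3LYP-D3(BJ)/def2-SVP in the gas phase, in electronic energy, above the separated molecules. The other gives a 9.2 kcal/mol barrier at ωB97X-D/def2-TZVP//B3LYP-D3(BJ)/def2-SVP in the gas phase, in electronic energy, above the separated molecules.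

What about the product side? Here you start from a reaction energy of -60.7 kcal/mol at B3LYP-D3(BJ)/def2-SVP in the gas phase, in electronic energy, between the separate, relaxed molecules of the two sides. The single points, taken in the same order, bring a reaction energy of -61.7 kcal/mol at PBE0-D3(BJ)/def2-TZVP//B3LYP-D3(BJ)/def2-SVP in the gas phase, in electronic energy, between the separate, relaxed molecules of the two sides, then a reaction energy of -67.4 kcal/mol at ωB97X-D/def2-SVP//B3LYP-D3(BJ)/def2-SVP in the gas phase, in electronic energy, between the separate, relaxed molecules of the two sides. The last of them brings a reaction energy of -58.1 kcal/mol at ωB97X-D/def2-TZVP//B3LYP-D3(BJ)/def2-SVP in the gas phase, in electronic energy, between the separate, relaxed molecules of the two sides.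

Now back to the barrier, and set each single point against the level that found the structures. What does the first one do? Set against B3LYP-D3(BJ)/def2-SVP, PBE0-D3(BJ)/def2-TZVP//B3LYP-D3(BJ)/def2-SVP raises the barrier, counted from the separated molecules, by 2.6 kcal/mol; both barriers are in electronic energy in the gas phase. And the next? Set against B3LYP-D3(BJ)/def2-SVP, ωB97X-D/def2-SVP//B3LYP-D3(BJ)/def2-SVP raises the barrier, counted from the separated molecules, by 3.1 kcal/mol; both barriers are in electronic energy in the gas phase. And the last? Set against B3LYP-D3(BJ)/def2-SVP, ωB97X-D/def2-TZVP//B3LYP-D3(BJ)/def2-SVP raises the barrier, counted from the separated molecules, by 7.2 kcal/mol; both barriers are in electronic energy in the gas phase.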